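`CO[C:1]1=[CH:5][C@@H:3](Cc2ccccc2)[C:4]1=O`

The methoxy group stands on C1, the benzyl group on C3 and the carbonyl oxygen on C4, while C5 and C3 each carry one hydrogen. The phenyl ring is attached to C3 through one methylene carbon. These groups are mounted on a four-membered ring, which holds one drawn carbon-carbon double bond and one carbonyl group. The reactant is `COC1=C[C@@H](Cc2ccccc2)C1=O`, and with labels on the reacting atoms the whole step reads `CO[C:1]1=[CH:5][C@@H:3](Cc2ccccc2)[C:4]1=O>>CO[C:1](/[CH:5]=[CH:3]/Cc1ccccc1)=[C:4]=O`.

Comparing the two sides, C4-C3 breaks and no new bond forms between atoms that were apart. C4-C1 rises to a double bond and C5-C3 rises to a double bond, while C1-C5 drops to a single bond. In the drawn product the ring is gone and C4 is the central carbon of the ketene, doubly bonded to C1 and to its oxygen. The methoxy group stays on C1 and the benzyl group stays on C3, which is now an alkene carbon of an open chain.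

The step drawn here, read from left to right, is an electrocyclic ring opening of a cyclobutenone to a vinylketene.

The forecaster reasoned that the rigid ring would have to twist for C4-C3 to overlap with the pi system. It thought that the methoxy group on C1 should lower that cost somewhat. It thought that the benzyl group on C3 should lend some stabilisation to the radical-like end of the breaking bond. The forecaster judged the barrier by weighing the gain from opening the ring against the cost of cleaving C4-C3. The forecaster expected a small overall energy change, and it reasoned that the transition state should be central, roughly midway along the path. Bond breaking and pi reorganisation should be coupled, so the path should have one transition state and run in a single stage.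

How, then, does the ring come apart along the path? Two conventions apply from here on. Unless something else is named, an energy here is an electronic energy at B3LYP-D3(BJ)/def2-SVP in the gas phase, and a barrier is counted from the minimum at the reactant end of the path. The bond orders are of Wiberg's kind, in the IAO basis.

The bond to watch is C4-C3, and at each point the things to read are its length, its bond order and the energy of the molecule. At 24% of the stretch of the path in which the bonds change the electronic energy at B3LYP-D3(BJ)/def2-SVP in the gas phase is 18.8 kcal/mol above the minimum at the reactant end of the path, with C4-C3 at 1.83 Å (bond order 0.76).

Where on this stretch does the highest point of the path stand? The transition state lies at 56% of the stretch of the path in which the bonds change. That saddle point defines a barrier in electronic energy above the minimum at the reactant end of the path at B3LYP-D3(BJ)/def2-SVP in the gas phase that comes to 30.0 kcal/mol. Beside it stands a barrier in electronic energy above the minimum at the reactant end of the path at ωB97M-V/def2-TZVP//B3LYP-D3(BJ)/def2-SVP in the gas phase that comes to 33.7 kcal/mol. On that height, the blind forecast of 27.0 kcal/mol for the barrier in electronic energy above the minimum at the reactant end of the path at B3LYP-D3(BJ)/def2-SVP in the gas phase came out 3.0 kcal/mol too low. As to where the saddle point stands, the blind forecast that the transition state would be central does not hold: judged by how far the bond changes have come, the transition state is late. The forecast that the path would run in one stage holds: the path has a single stage.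

Beyond the saddle point the path offers a second place to look. The atoms to check there are again C4 and C3, now on the descending side of the profile. At 96% of the stretch of the path in which the bonds change the electronic energy at B3LYP-D3(BJ)/def2-SVP in the gas phase is 23.4 kcal/mol above the minimum at the reactant end of the path, with C4-C3 at 2.60 Å (bond order 0.11). At 96% of that stretch the path is not yet at its end: the energy there lies 11.9 kcal/mol above the minimum at the product end of the path. The step carries an 11.5 kcal/mol reaction energy in electronic energy between the minima at the two ends of the path at B3LYP-D3(BJ)/def2-SVP in the gas phase. At this level, and between these minima, the step runs further uphill than the forecast of a small overall energy change suggested.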